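`C[SiH:5](C)[CH2:7][CH:9]=[O:3]>>C[SiH:5](C)[O:3][CH:9]=[CH2:7]`

`C[SiH:5](C)[CH2:7][C:9](c1ccc(C#N)cc1)=[O:3]>>C[SiH:5](C)[O:3][C:9](c1ccc(C#N)cc1)=[CH2:7]`

As drawn, from left to right, either reaction is a 1,3-shift of a silyl group from carbon to oxygen.

The single change between the two structures is the group on C9: a hydrogen atom in the hydrogen member, a 4-cyanophenyl group in the 4-cyanophenyl member, that is, a benzene ring bound to C9 through one ring carbon and carrying a cyano group on the ring carbon opposite. The reactant of the hydrogen member is an aldehyde, that of the 4-cyanophenyl member an aryl ketone. The remaining atoms are common to both reactants: C9 is a carbonyl carbon, doubly bonded to O3 and singly bonded to the methylene carbon C7, and C7 carries the silicon atom Si5, which also bears two methyl groups and one hydrogen atom. In both reactions the Si5-O3 bond forms and the Si5-C7 bond breaks. The C7-C9 bond rises to a double bond, and the C9-O3 bond drops to a single bond. The varied group sits on C9, next to C7 and to O3, the two atoms that exchange the silicon; C9 is an end of neither the bond formed nor the bond broken. Each product is a dimethylsilyl enol ether, with C7 as a terminal methylene carbon and O3 linking C9 to Si5.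

Both members' barriers are counted from the reactant at its lowest located minimum; at 1.0 kcal/mol or less a gap counts as too close to call; the barriers are given at B3LYP-D3(BJ)/def2-SVP, in the gas phase, all of them; both kinds of energy rest on the geometries computed at B3LYP-D3(BJ)/def2-SVP, and the harmonic frequencies are computed there too; 298.15 K and 1 atm, ideal gas, are the conditions of the free energies.

The hydrogen member's barrier stands at 35.0 kcal/mol and the 4-cyanophenyl member's at 33.7 kcal/mol in electronic energy: the two lie 1.3 kcal/mol apart, and the 4-cyanophenyl member has the lower barrier.

In free energy the calculation gives 35.3 kcal/mol for the hydrogen member and 34.3 kcal/mol for the 4-cyanophenyl member; at 1.0 kcal/mol apart the two are too close to call.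

Between electronic energy and free energy the two barriers move by +0.3 kcal/mol (the hydrogen member) and +0.6 kcal/mol (the 4-cyanophenyl member); the gap between the two, counted as the 4-cyanophenyl member's barrier less the hydrogen member's, changes from -1.3 kcal/mol to -1.0 kcal/mol, by 0.3 kcal/mol.

For the 196 pairs counted in this class, which 185 reactions make up, the sizes of the moves have these medians: 0.4 kcal/mol for a barrier, 0.5 kcal/mol for a gap; for eight of ten gaps the move is 0.9 kcal/mol or less; 127 of the pairs have a gap that is called in electronic energy: in free energy the order is kept in 105 of these, turned round in none and too close to call in 22; this pair is among those counted.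

If a further pair of this class is in question, the gap in free energy is usually found within 0.9 kcal/mol of the gap in electronic energy; a barrier by itself moves by 0.4 kcal/mol in the median, no further than a gap (0.5 kcal/mol); how true the harmonic treatment is lies outside these numbers.

Here the gap moves by 0.3 kcal/mol, which is within the allowance of 0.9 kcal/mol; the order of the two is called in electronic energy and too close to call in free energy.

How often such an estimate holds was counted on some computed cases of the class; for further cases it may hold less often.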